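A: The forecaster saw the structures, the bonds that change, the level and the medium. It saw no number of the calculation. The step as drawn is `c1cc(c(cc1-c1ncn[c:7]([O-:6])c1)C#N)OCC(C)C.C[CH2:4][Br:5]>>O(c1c(cc(cc1)-c1ncn[c:7](c1)[O:6][CH2:4]C)C#N)CC(C)C.[Br-:5]`

B: What kind of step is that?

A: The drawing shows a halide displacement at carbon by an aryloxide.

B: Read the structures for me.

A: The substrate is an anion. Its ring of six atoms holds two nitrogens and bears an aryl group with a cyano group. The negative charge is drawn on O6, which is bonded to C7. The bromoethane offers C4 with Br5 attached. O6-C4 forms and C4-Br5 breaks.

B: What did the forecaster make of that anion?

A: The forecaster judged it a poor nucleophile for an oxygen anion. The forecaster reasoned that its charge would spread into the ring and that the aryl group would pull more away.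

B: And the driving force?

A: The forecaster expected a basicity close to that of bromide, and it expected only a weak driving force.

B: What else went into the barrier?

A: The forecaster argued that the attraction between the partners would still cost real energy. It thought the methyl group on C4 would add slightly to the barrier.

B: And the two lengths at the transition state?

A: The forecaster assumed that partial bonds here would stay long, so O6-C4 should lie well above its final length. C4-Br5 should stretch well beyond its normal length with so weak a nucleophile.

B: Now the calculation. What stands behind its numbers?

A: The structures and energies rest on OrbMol v2, which is a neural network potential. The measure is gas-phase electronic energy, from the partners' complex, where nothing else is named.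

B: How high is the step?

A: For this step the computation yields a barrier that comes to 15.9 kcal/mol. The blind guess of 18.0 kcal/mol for the barrier lay 2.1 kcal/mol too high. The barrier is that of a single starting conformer.

B: Now the saddle point itself.

A: GFN2-xTB supplied charges and Wiberg bond orders. The saddle point has O6-C4 with a bond order of 0.32 at the saddle and C4-Br5 with a bond order of 0.51. Beside them stands C7-O6 with a bond order of 1.42.

B: And the charge on the two partners?

A: The substrate has given up charge at the saddle point, and the bromoethane has taken up charge at the saddle point.

B: Give me the distances on either side of the saddle point.

A: The two drawn structures have C4-Br5 at 1.98 Å at the path's reactant end and an O6-C4 distance of 1.47 Å at the end of the path.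

B: What about the oxygen side at the transition state?

A: The optimised structure has an O6-C4 length of 2.04 Å in the transition structure. The guess of 1.96 Å for O6-C4 came out 0.08 Å too short.

B: And the bromine side?

A: Here the geometry shows a C4-Br5 length of 2.48 Å at the saddle point. The forecast of 2.40 Å for C4-Br5 lay 0.08 Å too short. The potential mimics ωB97M-V/def2-TZVPD.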